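`F[C:9]1=[CH:7][CH:3]=[CH:5][C@H:2]1[SiH3:4]`

One group is swapped and nothing else: the ring carbon C9 carries fluorine in the fluoro member, `F[C:9]1=[CH:7][CH:3]=[CH:5][C@H:2]1[SiH3:4]`, and an isopropyl group in the isopropyl member, `CC(C)[C:9]1=[CH:7][CH:3]=[CH:5][C@@H:2]1[SiH3:4]`. I read this like any pair of substrates on the bench, with one thing changed and everything else held still. Both molecules are built on a five-membered carbon ring. The silicon, Si4, sits on C2, and C2 is bonded directly to C9. Written out for the fluoro member, the step is `F[C:9]1=[CH:7][CH:3]=[CH:5][C@H:2]1[SiH3:4]>>F[C@:9]1([SiH3:4])[CH:7]=[CH:3][CH:5]=[CH:2]1`. Si4 moves across that ring edge: Si4-C9 forms and Si4-C2 breaks. C2-C5 and C7-C3 each rise to a double bond, while C9-C7 and C3-C5 each drop to a single bond. The varied group therefore stands on an atom that gains a bond, right next to the atom that loses one.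

That leaves two plain questions. What does the swap do to the barrier? And how does the silicon stand between C9 and C2 at the transition state?

Energies come first, and what follows is electronic energy at ωB97M-V/def2-TZVP on geometries from B3LYP-D3(BJ)/def2-SVP in the gas phase wherever nothing else is named, with each barrier counted from the reactant at its lowest located minimum. For this pair, going from the fluoro member to the isopropyl member lowers the barrier in electronic energy above the reactant at its lowest located minimum at ωB97M-V/def2-TZVP//B3LYP-D3(BJ)/def2-SVP in the gas phase by 5.1 kcal/mol, from 18.2 kcal/mol to 13.1 kcal/mol. With the method behind the geometries, the barrier in electronic energy above the reactant at its lowest located minimum at B3LYP-D3(BJ)/def2-SVP in the gas phase for the isopropyl member, 14.7 kcal/mol, is lower than that for the fluoro member, 19.8 kcal/mol.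

Now the transition states themselves. For the bonds, bond orders are Wiberg bond orders in the IAO basis, at B3LYP-D3(BJ)/def2-SVP. The carbon with the varied group comes up for inspection now, along with the way the two bonds to silicon change across the pair. Here the two members are about the same in the Si4-C9 distance, the mean share of their change in bond order that the two forming and breaking bonds have made and the synchronicity, all at the transition state. On position along the path, the transition state is central in both members.

Within each structure, the two bonds to silicon can be set against each other. Si4-C9 at the transition state of the fluoro member, 2.14 Å, is shorter than Si4-C2, 2.22 Å, while Si4-C9 at the transition state of the isopropyl member, 2.15 Å, and Si4-C2, 2.16 Å, are about the same.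

Then comes the bond at C2, the neighbour of the varied group. Across the pair, Si4-C2 at the transition state of the fluoro member, 2.22 Å, is longer than that bond at the transition state of the isopropyl member, 2.16 Å.

Where does each step end? Both products carry the silicon and the varied group on C9. For the two sides of the step, the reaction energy in electronic energy between the separate, relaxed molecules of the two sides at ωB97M-V/def2-TZVP//B3LYP-D3(BJ)/def2-SVP in the gas phase for the fluoro member, 8.4 kcal/mol, is higher than that for the isopropyl member, 3.3 kcal/mol.

And the Si4-C2 distance at the transition state: does it go along with the barrier?

In this pair the lower barrier in electronic energy above the reactant at its lowest located minimum at ωB97M-V/def2-TZVP//B3LYP-D3(BJ)/def2-SVP in the gas phase goes with the shorter Si4-C2 distance at the transition state.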